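In the dipole `C[C:6](C)=[N+:1]=[N-:9]` the carbon C6 carries two methyl groups and is joined through N1 to the terminal nitrogen N9, which is drawn with a negative formal charge beside the positive one on N1. In the alkene `CS(=O)(=O)/[CH:4]=[CH:2]/C` the methylsulfonyl group sits on C4 and a methyl group on C2, on opposite sides of the double bond. The product `CS(=O)(=O)[C@@H:4]1[N:9]=[N:1][C:6](C)(C)[C@H:2]1C` is a ring of five atoms as drawn. Two bonds form: C6-C2 is a new bond between the two methyl-bearing carbons, and N9-C4 is a new bond to the carbon that bears the sulfonyl group. C2-C4 and C6-N1 each drop to a single bond.

From the structures alone, the forecaster reasoned that the sulfonyl group makes the alkene poor in electrons and leaves C2 as its receptive end. The forecaster thought that the two methyl groups push electron density into C6. The orientation of the addition should then be the electronically natural one, and the forecaster argued that this would keep the climb on the low side for a cycloaddition. Against that, the forecaster expected a cost where the methyl groups on C6 and on C2 meet across the new carbon-carbon bond. For the energy of the whole step, the forecaster reasoned that two pi bonds would be traded for two sigma bonds, and it thought that the charge-separated diazo unit would give way to an azo unit with a large release of energy. The forecaster expected the four substituents on neighbouring ring carbons to take some of that release back.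

How high is the saddle point? The convention comes before any energy: barriers are counted from the separated molecules; unless something else is named they are given in electronic energy, in the gas phase, at ωB97M-V/def2-TZVP//B3LYP-D3(BJ)/def2-SVP. The calculation finds a 7.7 kcal/mol barrier in electronic energy above the separated molecules at ωB97M-V/def2-TZVP//B3LYP-D3(BJ)/def2-SVP in the gas phase. On the height of the step, the blind forecast of 13.0 kcal/mol for the barrier in electronic energy above the separated molecules at ωB97M-V/def2-TZVP//B3LYP-D3(BJ)/def2-SVP in the gas phase came out 5.3 kcal/mol too high. The product side lies at a -42.4 kcal/mol reaction energy in electronic energy between the separate, relaxed molecules of the two sides at ωB97M-V/def2-TZVP//B3LYP-D3(BJ)/def2-SVP in the gas phase. The blind forecast of -40.0 kcal/mol for the reaction energy in electronic energy between the separate, relaxed molecules of the two sides at ωB97M-V/def2-TZVP//B3LYP-D3(BJ)/def2-SVP in the gas phase came out 2.4 kcal/mol too high.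

The same saddle point yields other numbers when only the level of the energy is changed: with the saddle point and the minima on both sides kept as optimised at B3LYP-D3(BJ)/def2-SVP, the barrier in electronic energy above the separated molecules in the gas phase comes to 2.9 kcal/mol at B3LYP-D3(BJ)/def2-SVP, 14.2 kcal/mol at B3LYP/6-31G(d), 5.2 kcal/mol at M06-2X/6-311+G(d,p), 5.2 kcal/mol at M06-2X/6-31G(d) and 7.7 kcal/mol at ωB97M-V/def2-TZVP. Expressed as shifts, set against B3LYP-D3(BJ)/def2-SVP, B3LYP/6-31G(d)//B3LYP-D3(BJ)/def2-SVP raises the barrier, counted from the separated molecules, by 11.4 kcal/mol, both in electronic energy in the gas phase. With the other functional and its triple-zeta basis, set against B3LYP-D3(BJ)/def2-SVP, M06-2X/6-311+G(d,p)//B3LYP-D3(BJ)/def2-SVP raises the barrier, counted from the separated molecules, by 2.4 kcal/mol, both in electronic energy in the gas phase. For its double-zeta counterpart, set against B3LYP-D3(BJ)/def2-SVP, M06-2X/6-31G(d)//B3LYP-D3(BJ)/def2-SVP raises the barrier, counted from the separated molecules, by 2.4 kcal/mol, both in electronic energy in the gas phase.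

The medium is the remaining variable. For the polar solvent, going from the gas phase to a conductor-like polarizable continuum model of acetonitrile at B3LYP-D3(BJ)/def2-SVP, in electronic energy, raises the barrier, counted from the separated molecules, by 1.7 kcal/mol, and going from the gas phase to the SMD (solvation model based on density) continuum model of acetonitrile at B3LYP-D3(BJ)/def2-SVP, in electronic energy, raises the barrier, counted from the separated molecules, by 1.5 kcal/mol. For the other solvent, going from the gas phase to a conductor-like polarizable continuum model of toluene at B3LYP-D3(BJ)/def2-SVP, in electronic energy, moves the barrier, counted from the separated molecules, by 1.0 kcal/mol, which counts as about the same, and going from the gas phase to the SMD (solvation model based on density) continuum model of toluene at B3LYP-D3(BJ)/def2-SVP, in electronic energy, raises the barrier, counted from the separated molecules, by 1.1 kcal/mol.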